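Two bonds have to form in `Cc1ccc([NH2+:8][BH3-:7])cc1.O=[C:9]=[O:3]>>Cc1ccc([NH:8][BH2:7])cc1.O=[CH:9][OH:3]`, H8-O3 and H7-C9, and two have to break, H8-N8 and B7-H7. The step drawn here, read from left to right, is a transfer of two hydrogens from an amine borane to carbon dioxide.

In `[BH3-:7][NH2+:8]c1ccc(C)cc1`, N8 is bonded to a six-membered carbon ring, to H8 and to B7, and it bears a formal positive charge. The ring carries a methyl group opposite N8. B7 holds three hydrogens, one of them H7, and it bears a formal negative charge. In `O=[C:9]=[O:3]`, C9 is doubly bonded to O3 and to a second oxygen that has no label. H8 leaves N8 and ends on O3, while H7 leaves B7 and ends on C9. The two hydrogens thus start on neighbouring atoms and finish on neighbouring atoms. C9 and O3 stay bonded, and C9-O3 drops to a single bond. The second oxygen stays doubly bonded to C9 in `O=[CH:9][OH:3]`, where C9 holds the former H7 and O3 holds the former H8. N8 and B7 also stay bonded, and neither carries a formal charge in `[BH2:7][NH:8]c1ccc(C)cc1`, where N8 keeps the ring and one hydrogen and B7 keeps two hydrogens.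

Two conventions apply from here on. By bond order is meant the Wiberg bond order in the IAO basis. Barriers are counted from the complex of the two partners; unless something else is named they are given in electronic energy, in the gas phase, at B3LYP-D3(BJ)/def2-SVP.

Where does the transition state lie? On this path, the transition state comes at 43% of the stretch of the path in which the bonds change. How much of the change in bond order has been made at that point? The four forming and breaking bonds have made 53% of their change in bond order at the transition state, on average: by that measure (under 40% early, over 60% late) it is central; where it lies on the way, in per cent of the stretch, is another measure. Of the two bonds that break, which has come further there? At the transition state, H8-N8 is less advanced than B7-H7. And how does H7-C9 stand against H8-N8? At the transition state, H7-C9 is further along than H8-N8. The path has a single stage.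

How high is the transition state? The climb comes out as a 21.3 kcal/mol barrier in electronic energy above the complex of the two partners at B3LYP-D3(BJ)/def2-SVP in the gas phase. Beside it stands a 26.8 kcal/mol barrier in electronic energy above the complex of the two partners at ωB97M-V/def2-TZVP//B3LYP-D3(BJ)/def2-SVP in the gas phase.

The atoms to look at along the path are H8, which goes from N8 to O3, and H7, which goes from B7 to C9. 50% into the stretch of the path in which the bonds change, the electronic energy at B3LYP-D3(BJ)/def2-SVP in the gas phase stands at 18.1 kcal/mol above the complex of the two partners; H8-O3 is 1.06 Å long (bond order 0.61), H7-C9 is 1.18 Å long (0.68), H8-N8 is 1.46 Å long (0.25), B7-H7 is 1.56 Å long (0.24). The labels to read again are H8-O3, H7-C9, H8-N8 and B7-H7. Then, 96% into that stretch the energy stands at 5.9 kcal/mol; H8-O3 is 0.98 Å long (bond order 0.78), H7-C9 is 1.12 Å long (0.85), H8-N8 is 1.92 Å long (0.07), B7-H7 is 2.02 Å long (0.05). At 96% of that stretch the path is not yet at its end: the energy there lies 7.0 kcal/mol above the minimum at the product end of the path. The step comes out with a -1.1 kcal/mol reaction energy in electronic energy between the minima at the two ends of the path at B3LYP-D3(BJ)/def2-SVP in the gas phase.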